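Where between reactants and product does the saddle point of this step lie? The step is drawn as `CC[N+:5](=[CH2:9])[O-:6].COC[CH:4]=[S:1]>>CC[N:5]1[CH2:9][S:1][C@@H:4](COC)[O:6]1`. The step drawn here, read from left to right, is a 1,3-dipolar cycloaddition of a nitrone to a thiocarbonyl group. Partner A is `[CH2:9]=[N+:5]([O-:6])CC`, which bears N5, O6 and C9, and partner B is `COC[CH:4]=[S:1]`, which bears S1 and C4.

N5 carries the ethyl group and the formal positive charge, O6 the formal negative charge, and C9 is a methylene end. C4 bears the methoxymethyl group and one hydrogen, and it is a stereocentre in the product as drawn. Two bonds form, C9-S1 and O6-C4, and they close a five-membered ring of N5, C9, S1, C4 and O6. C9-N5 and S1-C4 each drop to a single bond. How long are the new contacts at the saddle point, how far has each come, and which partner gives up electrons?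

The transition state is endo, and its reacting atoms form a ring of five. The optimised structure has C9-S1 at 2.62 Å and O6-C4 at 2.09 Å at the transition state. At the other end of the path stand C9-S1 at 1.87 Å at the product end of the path and O6-C4 at 1.44 Å. By bond order is meant the Wiberg bond order in the IAO basis, by charge the IAO charge, at B3LYP-D3(BJ)/def2-SVP. The new bonds carry a C9-S1 bond order of 0.25 at the transition state and an O6-C4 bond order of 0.33. What has become of the bonds already present in the partners? They carry a C9-N5 bond order of 1.51, an S1-C4 bond order of 1.56 and an N5-O6 bond order of 1.20. How far has each new bond come? C9-S1 stands at 21% of its change in bond order, and O6-C4 stands at 28% of its change in bond order. On average the two forming bonds stand at 25% of their change in bond order, with a synchronicity of 0.86 at the transition state. The saddle point is early.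

Electrons move between the partners on the way there: partner A has given up 0.14 e of charge at the transition state, and partner B has taken up 0.14 e of charge at the transition state. Which pair of frontier orbitals lies closer? The gap from the HOMO of partner B to the LUMO of partner A at B3LYP-D3(BJ)/def2-SVP, 5.5 eV, is larger than the gap from the HOMO of partner A to the LUMO of partner B at B3LYP-D3(BJ)/def2-SVP, 3.6 eV.

How high is the climb, and where does the step end? The setting, unless another is named: electronic energy, ωB97M-V/def2-TZVP//B3LYP-D3(BJ)/def2-SVP, the gas phase, with a barrier measured from the complex of the two partners. The calculation gives a 3.0 kcal/mol barrier above the complex of the two partners, in electronic energy at ωB97M-V/def2-TZVP//B3LYP-D3(BJ)/def2-SVP in the gas phase. The path ends with a -27.6 kcal/mol reaction energy between the minima at the two ends of the path, in electronic energy at ωB97M-V/def2-TZVP//B3LYP-D3(BJ)/def2-SVP in the gas phase.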